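The bonds to be made and broken come straight from the labelled drawing: `CC(C)C/[C:5]([CH:4]=[CH2:8])=[CH:9]/[C:6](C)=[C:2]=O>>CC(C)C[C:5]1=[CH:4][CH2:8][C:2](=O)[C:6](C)=[CH:9]1`. One new bond has to be made: C2-C8 forms between C2, the carbon that carries the oxygen, and C8, the open end of the vinyl group. No bond is lost outright. The rest is a reshuffling of double bonds along the chain. C2-C6 drops to a single bond, C9-C5 drops to a single bond and C4-C8 drops to a single bond. C6-C9 rises to a double bond and C5-C4 rises to a double bond. The methyl group on C6 and the isobutyl chain on C5 ride along, and C2 ends up as a ring ketone. The product carries a six-membered ring. As drawn, from left to right, this step is a six-electron ring closure of a dienylketene to a cyclohexa-2,4-dienone.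

Before I plan around this step, I want to know a few things. How high is the climb from the reactant to the saddle point? How far does that figure move when the same geometries are scored by other methods? Does a solvent move it? And where does the step end?

A barrier is like a yield: I want the conditions written beside it. What follows is electronic energy at ωB97M-V/def2-TZVP on geometries from B3LYP-D3(BJ)/def2-SVP in the gas phase wherever nothing else is named, with each barrier counted from the reactant at its lowest located minimum. Making C2-C8 costs a barrier in electronic energy above the reactant at its lowest located minimum at ωB97M-V/def2-TZVP//B3LYP-D3(BJ)/def2-SVP in the gas phase that comes to 13.3 kcal/mol.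

Now leave the atoms where they sit and change only the method that scores them. On the geometries optimised at B3LYP-D3(BJ)/def2-SVP, the saddle point's and those of the minima on both sides, the barrier in electronic energy above the reactant at its lowest located minimum in the gas phase comes to 10.3 kcal/mol at B3LYP-D3(BJ)/def2-SVP, 13.4 kcal/mol at M06-2X/6-311+G(d,p), 12.3 kcal/mol at M06-2X/6-31G(d) and 13.3 kcal/mol at ωB97M-V/def2-TZVP. Read as a correction to the first of those figures, going from B3LYP-D3(BJ)/def2-SVP to M06-2X/6-311+G(d,p)//B3LYP-D3(BJ)/def2-SVP, in electronic energy in the gas phase, raises the barrier, counted from the reactant at its lowest located minimum, by 3.1 kcal/mol. Next to it stands the other correction: going from B3LYP-D3(BJ)/def2-SVP to M06-2X/6-31G(d)//B3LYP-D3(BJ)/def2-SVP, in electronic energy in the gas phase, raises the barrier, counted from the reactant at its lowest located minimum, by 2.0 kcal/mol. Each of these figures belongs to one and the same saddle point, and a write-up has to say which one it quotes.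

Solvent comes last. Going from the gas phase to a conductor-like polarizable continuum model of acetonitrile at B3LYP-D3(BJ)/def2-SVP, in electronic energy, moves the barrier, counted from the reactant at its lowest located minimum, by 0.4 kcal/mol, which counts as about the same. For the second model of that solvent, going from the gas phase to the SMD (solvation model based on density) continuum model of acetonitrile at B3LYP-D3(BJ)/def2-SVP, in electronic energy, moves the barrier, counted from the reactant at its lowest located minimum, by 0.8 kcal/mol, which counts as about the same. The other solvent comes next: going from the gas phase to a conductor-like polarizable continuum model of toluene at B3LYP-D3(BJ)/def2-SVP, in electronic energy, moves the barrier, counted from the reactant at its lowest located minimum, by 0.2 kcal/mol, which counts as about the same. Its second model gives the last of these shifts: going from the gas phase to the SMD (solvation model based on density) continuum model of toluene at B3LYP-D3(BJ)/def2-SVP, in electronic energy, moves the barrier, counted from the reactant at its lowest located minimum, by 0.6 kcal/mol, which counts as about the same.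

Where the step leads is the last question. The path ends with a reaction energy in electronic energy between the minima at the two ends of the path at B3LYP-D3(BJ)/def2-SVP in the gas phase that comes to -36.3 kcal/mol. The step shows a reaction energy in electronic energy between the minima at the two ends of the path at ωB97M-V/def2-TZVP//B3LYP-D3(BJ)/def2-SVP in the gas phase that comes to -36.3 kcal/mol.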